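`O=CN[CH:8]=[O:1]`

Bond bookkeeping to start with: O1-H8 forms and C8-H8 breaks. That is the whole step, a hydrogen moving from a formyl carbon to the oxygen next door. The starting molecule is `O=CNC=O`, with labels `O=CN[CH:8]=[O:1]`: a nitrogen carrying two formyl groups, and only one of them takes part. C8 holds H8 and is double-bonded to O1. In the product `O=C[NH+]=[C-:8][OH:1]` the hydrogen sits on O1, C8 is drawn with a negative formal charge and with a double bond to a positively charged nitrogen, and C8-O1 drops to a single bond. The other formyl group is drawn the same on both sides.

Shape of the saddle point: H8 has to stay in touch with C8 while it reaches O1, and these two atoms are already bonded to each other. The reacting atoms O1, H8 and C8 form a ring of three atoms at the transition state.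

Note to self on how the numbers were made. The saddle point and the minima on both sides were optimised at B3LYP-D3(BJ)/def2-SVP in the gas phase; any other level is a single point on those geometries. Convention for these notes: what follows is electronic energy at B3LYP-D3(BJ)/def2-SVP in the gas phase wherever nothing else is named, with each barrier counted from the minimum at the reactant end of the path.

Questions to carry along. How high is the barrier for this hydrogen shift at the geometry's own level? What does the product cost against the reactant? What happens to both numbers at the other two levels?

For the climb, the calculation gives a 77.9 kcal/mol barrier in electronic energy above the minimum at the reactant end of the path at B3LYP-D3(BJ)/def2-SVP in the gas phase. The product end comes with a 39.8 kcal/mol reaction energy in electronic energy between the minima at the two ends of the path at B3LYP-D3(BJ)/def2-SVP in the gas phase.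

Next, the level that keeps the basis set and leaves out the dispersion term. Here the computed values are a 77.7 kcal/mol barrier in electronic energy above the minimum at the reactant end of the path at B3LYP/def2-SVP//B3LYP-D3(BJ)/def2-SVP in the gas phase and a 39.6 kcal/mol reaction energy in electronic energy between the minima at the two ends of the path at B3LYP/def2-SVP//B3LYP-D3(BJ)/def2-SVP in the gas phase. As for the shift, going from B3LYP-D3(BJ)/def2-SVP to B3LYP/def2-SVP//B3LYP-D3(BJ)/def2-SVP, in electronic energy in the gas phase, moves the barrier, counted from the minimum at the reactant end of the path, by 0.3 kcal/mol, which counts as about the same.

Then the third level, where both the functional and the basis set are different. The single points yield a 75.4 kcal/mol barrier in electronic energy above the minimum at the reactant end of the path at ωB97M-V/def2-TZVP//B3LYP-D3(BJ)/def2-SVP in the gas phase. For the product end I have a 35.4 kcal/mol reaction energy in electronic energy between the minima at the two ends of the path at ωB97M-V/def2-TZVP//B3LYP-D3(BJ)/def2-SVP in the gas phase. Against the geometry's own level, going from B3LYP-D3(BJ)/def2-SVP to ωB97M-V/def2-TZVP//B3LYP-D3(BJ)/def2-SVP, in electronic energy in the gas phase, lowers the barrier, counted from the minimum at the reactant end of the path, by 2.6 kcal/mol.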